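Start with the groups, read straight off the drawing: `CC(C)(C)C[S:5][O:1][CH2:9][C:4]#[C:2]C>>CC(C)(C)C[S@@:5]([C:2](C)=[C:4]=[CH2:9])=[O:1]`. S5 carries a neopentyl group, a methylene attached to a quaternary carbon with three methyl groups on it, and its only other neighbour is O1. O1 links S5 to C9, a methylene carbon with two hydrogens. C9 is attached to C4, and C4 is triple-bonded to C2. C2 carries a methyl group on its far side. The reactant `CC#CCOSCC(C)(C)C` is an open chain, with no ring anywhere in it. As drawn, from left to right, this step is a [2,3]-sigmatropic rearrangement of a propargylic sulfenate to an allenyl sulfoxide.

Five atoms take part: C2, C4, C9, O1 and S5. They lie along one stretch of the chain, from S5 through O1, C9 and C4 to C2. The neopentyl group stays on S5, the methyl group stays on C2, and the two hydrogens stay on C9. C2-S5 forms, joining the two ends of that stretch. C9-O1 breaks. C4-C9 rises to a double bond, O1-S5 rises to a double bond, and C2-C4 goes from triple to double. At the saddle point the reacting atoms form a ring of five atoms. What is new in the product `[CH2:9]=[C:4]=[C:2](C)[S@@:5](=[O:1])CC(C)(C)C` is a sulfoxide sulfur, S5, drawn with a defined configuration and holding the neopentyl group, O1 and C2, and an allene unit running from C2 through C4 to the terminal methylene C9. O1 is now bonded to sulfur alone.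

Electronic energies in the gas phase, barriers from the reactant at its lowest located minimum; both levels on geometries from B3LYP-D3(BJ)/def2-SVP. Between B3LYP-D3(BJ)/def2-SVP and B3LYP-D3(BJ)/def2-TZVP this step's barrier moves by -6.0 kcal/mol: from 23.3 kcal/mol to 17.3 kcal/mol. Of its class 65 steps are computed alike: for them that move has a median of -5.2 kcal/mol, and eight of ten lie between -6.0 kcal/mol and -4.3 kcal/mol: this step lies at the lower edge of that span. Add the class's median to a barrier at B3LYP-D3(BJ)/def2-SVP: in eight of ten or more of these steps the sum lay within 0.9 kcal/mol of the barrier at B3LYP-D3(BJ)/def2-TZVP; on a next step of the class allow for as much. For this step too the sum came within the allowance: 18.1 kcal/mol, 0.8 kcal/mol from its barrier at B3LYP-D3(BJ)/def2-TZVP; with nothing added the two barriers lie 6.0 kcal/mol apart; this step is itself among the 65 steps counted.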